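`[N-:2]=[N+:3]=[O:4].CC(C)OC(=O)[CH:7]=[CH2:6]`

The ring in which the bonds change has five atoms: N2, N3 and O4 from one molecule, C6 and C7 from the other. The step as drawn is `[N-:2]=[N+:3]=[O:4].CC(C)OC(=O)[CH:7]=[CH2:6]>>CC(C)OC(=O)[C@H:7]1[N:2]=[N:3][O:4][CH2:6]1`.

The step drawn here, read from left to right, is a 1,3-dipolar cycloaddition of nitrous oxide to an alkene.

What are the two molecules on the left? `[N-:2]=[N+:3]=[O:4]` is nitrous oxide, a chain of three atoms with N3 in the middle, a double bond on each side of it, a formal negative charge on N2 and a formal positive charge on N3. `CC(C)OC(=O)[CH:7]=[CH2:6]` is the isopropyl ester of acrylic acid; its double bond joins C6, a methylene end, to C7.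

What stands on the right? `CC(C)OC(=O)[C@H:7]1[N:2]=[N:3][O:4][CH2:6]1` is a single molecule, the closed ring, with no formal charge on any atom.

Which bonds are new? Two bonds form: O4-C6 joins the oxygen end of the chain to the methylene end, and N2-C7 joins the nitrogen end of the chain to the other alkene carbon.

Which double bonds are gone? O4-N3 drops to a single bond, and C6-C7 drops to a single bond.

What sits at the reacting atoms? C7 carries the ester group and one hydrogen, and C6 carries two hydrogens. In the product C7 is a stereocentre, drawn with one configuration.

Each reaction energy is the difference between the separate, relaxed molecules of the two sides: what the product side has, less what the reactant side has; in this class two molecules become one; everything here is at B3LYP-D3(BJ)/def2-SVP in the gas phase, the geometries and harmonic frequencies too; 298.15 K, every species an ideal gas at 1 atm.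

In electronic energy the reaction energy is -3.8 kcal/mol, in free energy 10.0 kcal/mol: this step's correction comes to +13.8 kcal/mol.

+11.7 kcal/mol is the entropy term by itself: two freely moving molecules have become one, which trades translation and rotation for vibration; zero-point energy and thermal enthalpy make up the other +2.1 kcal/mol of the correction.

Class aside, over 22,021 computed steps in which two molecules become one, none larger than 28 non-hydrogen atoms, the median correction is +18.1 kcal/mol, four in five from +16.1 kcal/mol to +19.7 kcal/mol; so a step of no known class is estimated by its electronic reaction energy plus 18.1 kcal/mol, with 2.0 kcal/mol as the margin. The margin is too narrow for some kinds of joining, though, whose correction is only about 15 kcal/mol.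

For the 152 steps counted in this class alone the correction has a median of +14.3 kcal/mol and spans +13.6 kcal/mol to +15.3 kcal/mol in four cases of five; this step's own correction lies inside that range.

To estimate the reaction energy in free energy of a further step of this class, add 14.3 kcal/mol to its electronic reaction energy and allow 1.0 kcal/mol (how far that range reaches from its median); it is the correction's spread that the margin measures: how accurate the reaction energy is at this level is another matter.

On this step, by the count of molecules alone, -3.8 kcal/mol plus 18.1 kcal/mol gives 14.3 kcal/mol, 4.3 kcal/mol from the computed 10.0 kcal/mol: outside the count's margin of 2.0 kcal/mol.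

The class's rule on this step: -3.8 kcal/mol plus 14.3 kcal/mol gives 10.5 kcal/mol, 0.5 kcal/mol from the computed 10.0 kcal/mol, inside the class's margin of 1.0 kcal/mol; here the class's rule comes nearer.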